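`C/[N:8]=[N+:3](\C)[N-:2]C(=O)C(F)(F)F.C[CH:7]=[CH2:6]>>C[N:8]1[N:3](C)[N:2](C(=O)C(F)(F)F)[C@@H:7](C)[CH2:6]1`

`CCOC(=O)[N-:2]/[N+:3](C)=[N:8]/C.C[CH:7]=[CH2:6]>>CCOC(=O)[N:2]1[N:3](C)[N:8](C)[CH2:6][C@@H:7]1C`

The two reactions shown share their class: either one, taken from left to right as drawn, is a 1,3-dipolar cycloaddition of an azimine to an alkene.

Both reactions have propene on the left-hand side, with its double bond between C6, the methylene end, and C7, which bears the methyl group. Its partner in both is an azimine, a chain of three nitrogen atoms: N8 and N3 are joined by a double bond, N3 carries a formal positive charge, N2 a formal negative charge, and N8 and N3 each bear a methyl group. The right-hand side of each reaction is a single molecule, a saturated five-membered ring with no formal charges. Its ring atoms in sequence are N2, N3, N8, C6 and C7. Two bonds form, N8-C6 and N2-C7. N8-N3 drops to a single bond, and C6-C7 drops to a single bond. The one group that is changed stands on N2, an atom of the new bond N2-C7: the trifluoroacetyl member has a trifluoroacetyl group there, the ethoxycarbonyl member an ethoxycarbonyl group. On the left-hand side the group is bonded through its carbonyl carbon to the negatively charged N2 of the chain; on the right-hand side it is bonded in the same way to the ring atom N2, next to C7 and N3.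

Which member has the lower, that is the more negative, reaction energy is said only for differences above 1.0 kcal/mol; what is compared throughout is the reaction energy at B3LYP-D3(BJ)/def2-SVP in the gas phase; right-hand side less left-hand side, taken between the separate, relaxed molecules of the two sides: that is either member's reaction energy; neither kind of energy has structures of its own: structures and harmonic frequencies are those of B3LYP-D3(BJ)/def2-SVP; the conditions behind a free energy are an ideal gas at 1 atm for each molecule, and 298.15 K; where two molecules become one, the free motion of two is traded for vibration in one, and the entropy so lost puts the reaction energy in free energy above the electronic one. For the reaction energy in electronic energy the calculation returns -49.9 kcal/mol for the trifluoroacetyl member and -49.3 kcal/mol for the ethoxycarbonyl member; neither is named as the lower, since 0.6 kcal/mol is too close to call. In free energy the trifluoroacetyl member shows a reaction energy of -30.0 kcal/mol, the ethoxycarbonyl member one of -31.2 kcal/mol: a difference of 1.2 kcal/mol, and the ethoxycarbonyl member lies lower. On paper, the ethoxycarbonyl member's reaction forwards and the trifluoroacetyl member's backwards add up to an exchange, whose energy is the ethoxycarbonyl member's reaction energy less the trifluoroacetyl member's. The step from electronic energy to free energy changes the reaction energy of the trifluoroacetyl member by +19.9 kcal/mol and that of the ethoxycarbonyl member by +18.1 kcal/mol; the difference between the two changes by 1.8 kcal/mol, from +0.6 kcal/mol to -1.2 kcal/mol. For this class the count runs over 289 pairs, which draw on 214 reactions: one reaction energy shifts by 19.2 kcal/mol and a pair's difference by 0.6 kcal/mol (median sizes); in eight pairs out of ten the difference changes by 1.0 kcal/mol at most; a lower member is named in electronic energy in 224 pairs; in free energy that member stays lower in 208, gives way in none, and the call is too close in 16; the pairs counted for the class include this pair. Given a further pair from this class, no correction is applied: the difference in electronic energy is taken over in free energy, and eight times out of ten that misses by 1.0 kcal/mol or less; the lower member stays the lower in 208 of 224 pairs that can be ranked; for a single reaction energy the median shift is 19.2 kcal/mol: at least twice a difference's 0.6 kcal/mol; agreement between the two settings is counted; the accuracy of the harmonic treatment is a separate matter. Carried over unchanged, this pair's difference would be off by 1.8 kcal/mol, outside the 1.0 kcal/mol allowed; in electronic energy no lower member can be named, while in free energy the ethoxycarbonyl member lies lower.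

How often such an estimate holds was counted on some computed cases of the class; for further cases it may hold less often.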